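`O=[N+]([O-])c1cccc([C@H:8]2[CH:4]=[CH:2][CH2:7][N:3]=[N:6]2)c1`

Look at what stands on the reacting atoms, and you can read it off at once: C8 bears a hydrogen and a benzene ring with a nitro group, and C7 bears two hydrogens. Here is the reaction as drawn: `O=[N+]([O-])c1cccc([C@H:8]2[CH:4]=[CH:2][CH2:7][N:3]=[N:6]2)c1>>O=[N+]([O-])c1cccc(/[CH:8]=[CH:4]\[CH:2]=[CH2:7])c1.[N:3]#[N:6]`. The step drawn here, read from left to right, is a retro-Diels-Alder loss of dinitrogen from a 3,6-dihydropyridazine to a diene.

Now walk round the nitrogen-containing ring with me: C8, C4, C2, C7, N3, N6, and back to C8. That gives you a ring of six atoms with two double bonds in it, C4-C2 and N3-N6. What stands on the other ring atoms? C4 and C2 bear one hydrogen each, and N3 and N6 bear no substituent. Where is the nitro group? It is meta to the bond that links the benzene ring to C8, and it is attached to none of the reacting atoms. C8 is also the one stereocentre drawn in the reactant.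

Which bonds break? Two of them, each joining a carbon to a nitrogen: C8-N6 breaks, and C7-N3 breaks. What happens to the bonds that remain? C8-C4 rises to a double bond, C2-C7 rises to a double bond, C4-C2 drops to a single bond, and N3-N6 rises to a triple bond. What do you have on the right? Two molecules: N3 and N6 leave as dinitrogen, and C8, C4, C2 and C7 form an open chain. Across the new C8-C4 double bond, the benzene ring and C2 are drawn cis, and C7 is a methylene end.

Barriers from the reactant at its lowest located minimum, in electronic energy, in the gas phase, on geometries optimised at B3LYP-D3(BJ)/def2-SVP. Between B3LYP-D3(BJ)/def2-SVP and ωB97M-V/def2-TZVP this step's barrier moves by +4.7 kcal/mol: from 8.7 kcal/mol to 13.4 kcal/mol. For that change the class's median is +3.3 kcal/mol over 326 steps computed alike; eight of ten lie between +2.5 kcal/mol and +4.4 kcal/mol; this step lies over the upper end of that span. Add the class's median to a barrier at B3LYP-D3(BJ)/def2-SVP: in eight of ten or more of these steps the sum lay within 1.1 kcal/mol of the barrier at ωB97M-V/def2-TZVP; on a next step of the class allow for as much. Held against this step: the sum, 12.0 kcal/mol, lies 1.4 kcal/mol from the barrier at ωB97M-V/def2-TZVP, 13.4 kcal/mol: outside the allowance.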